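A: Start with what the forecaster could see. It had the two drawn structures, `N[C:1]1=[C:7](N)[C:9](=O)[CH2:8]C1` and `NC(=C=O)C1(N)CC1`, the list of bonds that change, the level and the medium. It had no energy, no length and no bond order from the calculation.

B: Then read the drawing with me. What is there before anything moves?

A: A five-membered carbon ring. C9 is the carbonyl carbon, C7 and C1 are joined by the ring double bond, and each of them carries an amino group. C8 is a methylene group next to C9. With labels the whole step is `N[C:7]1=[C:1](N)C[CH2:8][C:9]1=O>>N[C:7](=[C:9]=O)[C:1]1(N)C[CH2:8]1`.

B: And which bonds must change?

A: C8-C9 breaks and C8-C1 forms. C8 moves from the carbonyl carbon to C1, so a three-membered ring closes at C1. C9 remains attached to C7 and to oxygen only, as the middle carbon of a ketene unit.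

B: Which atoms take part at the saddle point?

A: C8, C9, C7 and C1, a ring of four reacting atoms.

B: How did the forecaster get from there to a barrier?

A: The forecaster reasoned that the conjugated ring ketone with its two amino groups would be traded for a three-membered ring and a ketene. It thought that this product would be the less stable arrangement. It expected the amino group on C1 to give that carbon the wrong polarity for accepting a migrating carbon, and it thought that this should add to the barrier.

B: And where on the path did it put the transition state?

A: On the product side. The forecaster argued that a step running against the energy should have such a saddle point. It also thought that C1 would have to rehybridise before C8 could bond to it.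

B: What about the lengths?

A: The forecaster pictured C8 bridging its two termini. It expected the breaking bond to be stretched further than the forming bond had contracted.

B: Now the calculation. Geometry to begin with. What are the reference lengths?

A: The optimised end points have C8-C9 measuring 1.53 Å at the reactant end of the path and C8-C1 measuring 1.51 Å at the product end of the path.

B: And the new bond at the saddle point?

A: There the optimised structure has C8-C1 measuring 1.89 Å at the transition state. On this distance, the forecast of 2.05 Å for C8-C1 is 0.16 Å longer than the calculated value.

B: The bond that is given up?

A: The same structure shows C8-C9 measuring 2.31 Å. The forecast of 2.15 Å for C8-C9 is 0.16 Å shorter than the calculated value.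

B: Lengths are one gauge. How far have the bonds come in bond order?

A: A definition is needed: by bond order is meant the Wiberg bond order in the IAO basis, by charge the IAO charge, at B3LYP-D3(BJ)/def2-SVP. With that, C8-C1 stands at 52% of its change in bond order at the transition state, and C8-C9 stands at 74% of its change in bond order.

B: And the two bonds that only change order?

A: The saddle point carries a bond order of 1.52 for C9-C7 and a bond order of 1.04 for C7-C1.

B: Is there an average for the forming and breaking pair?

A: Yes: on average the two forming and breaking bonds stand at 63% of their change in bond order. As to the place of the saddle point on the path, the blind forecast that the transition state would be late holds: the saddle point is late.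

B: Does the path show separate phases?

A: Along the path the bonds change in one stage.

B: Then the energies. Under which convention?

A: This one: unless something else is named, an energy here is an electronic energy at M06-2X/def2-TZVP on geometries from B3LYP-D3(BJ)/def2-SVP in the gas phase, and a barrier is counted from the minimum at the reactant end of the path.

B: What separates the two ends?

A: The calculation finds a 48.7 kcal/mol reaction energy in electronic energy between the minima at the two ends of the path at M06-2X/def2-TZVP//B3LYP-D3(BJ)/def2-SVP in the gas phase.

B: How high is the climb, and does it depend on the functional?

A: On the geometries optimised at B3LYP-D3(BJ)/def2-SVP, the saddle point's and those of the minima on both sides, the barrier in electronic energy above the minimum at the reactant end of the path in the gas phase comes to 78.8 kcal/mol at B3LYP-D3(BJ)/def2-SVP, 79.8 kcal/mol at ωB97M-V/def2-TZVP and 78.9 kcal/mol at M06-2X/def2-TZVP.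

B: And against that value?

A: For the height of the saddle point, the blind forecast of 62.0 kcal/mol for the barrier in electronic energy above the minimum at the reactant end of the path at M06-2X/def2-TZVP//B3LYP-D3(BJ)/def2-SVP in the gas phase lies 16.9 kcal/mol under the calculated value.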